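Start with what the drawing alone can vouch for. The reaction as drawn is `COC(=O)[C:2]1=[C:6](OC(C)=O)[CH2:8][O:1][C:4](=O)[CH2:3]1>>COC(=O)[C:2]([C:6](OC(C)=O)=[CH2:8])=[CH2:3].O=[C:4]=[O:1]`. The reactant holds one six-membered ring, and that ring contains one carbon-carbon double bond. C2 and C6 are the two ends of this double bond. C2 carries the methyl ester group, and C6 carries the acetoxy group, bound through its oxygen. Beside C6 sits C8, a methylene carbon bonded to the ring oxygen O1. Beside C2 sits C3, a second methylene carbon bonded to C4. C4 is a carbonyl carbon, and it is bonded to O1 as well. The methyl ester group and the acetoxy group stay on C2 and C6 in the diene on the right.

As drawn, from left to right, this step is a retro-hetero-Diels-Alder loss of carbon dioxide from a 3,6-dihydro-2-pyranone to a diene.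

The drawing also tells what has to change. C3-C4 breaks, and C8-O1 breaks. C3-C2 rises to a double bond, C6-C8 rises to a double bond, and C2-C6 drops to a single bond. O1-C4 rises to a double bond, and C4 leaves with O1 and its carbonyl oxygen as carbon dioxide.

All of that compares two end structures; it says nothing about the route between them. A careful reader wants three things settled. Where on the path does the transition state lie? How high is the barrier at that point? And do C8-O1 and C3-C4 change together, or one after the other?

Any answer needs its terms fixed. What follows is electronic energy at B3LYP-D3(BJ)/def2-SVP in the gas phase wherever nothing else is named, with each barrier counted from the minimum at the reactant end of the path. In the same way, by bond order is meant the Wiberg bond order in the IAO basis, by charge the IAO charge.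

The two bonds to watch along the path are C3-C4 and C8-O1, each with its length and its bond order. Take a point on the climb. In the calculation, 27% into the stretch of the path in which the bonds change, the electronic energy at B3LYP-D3(BJ)/def2-SVP in the gas phase stands at 34.9 kcal/mol above the minimum at the reactant end of the path; C3-C4 is 1.57 Å long (bond order 0.88), C8-O1 is 1.90 Å long (0.68).

Now to the first question: where does the transition state lie? The transition state comes at 53% of the stretch of the path in which the bonds change, and judged by how far the bond changes have come, the transition state is central.

Then the second question: how high is that point? The climb comes out as a barrier of 45.5 kcal/mol in electronic energy above the minimum at the reactant end of the path at B3LYP-D3(BJ)/def2-SVP in the gas phase. Beside it stands a barrier of 51.2 kcal/mol in electronic energy above the minimum at the reactant end of the path at ωB97M-V/def2-TZVP//B3LYP-D3(BJ)/def2-SVP in the gas phase.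

A height alone leaves the sceptic short of a structure. What do C3-C4 and C8-O1 look like at this saddle point? On the computed path, 53% into the stretch of the path in which the bonds change, the electronic energy at B3LYP-D3(BJ)/def2-SVP in the gas phase stands at 45.5 kcal/mol above the minimum at the reactant end of the path; C3-C4 is 1.77 Å long (bond order 0.60), C8-O1 is 2.16 Å long (0.30). The point at 53% of that stretch is not the path's end: its energy stands 46.0 kcal/mol above the minimum at the product end of the path. The step comes with a -0.5 kcal/mol reaction energy in electronic energy between the minima at the two ends of the path at B3LYP-D3(BJ)/def2-SVP in the gas phase.

What, then, of the third question, the sequence of the two breaking bonds? Along the path C8-O1 changes before C3-C4. Can that sequence be put in figures? C8-O1 reaches half of its change at 42% of the stretch of the path in which the bonds change, and C3-C4 reaches half of its change at 60% of that stretch.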